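`[CoH:4]<-1(<-[C-:6]#[O+])(<-[CH:5](CN(C([C@@]2([C@@H](C2)CN)c2cscc2)=O)CC=C)=[CH2:1]1)(<-[P:2](c1ccccc1)(c1ccccc1)c1ccccc1)<-[C-]#[O+]`

A hydride, H4, and a terminal alkene, C5-C1, held side-on, sit next to the cobalt atom Co4. The alkene carbon C5 carries the amide arm, with an allyl group on nitrogen and, on the carbonyl, a cyclopropane bearing a thiophene ring and an aminomethyl group. The step runs as follows: `[CoH:4]<-1(<-[C-:6]#[O+])(<-[CH:5](CN(C([C@@]2([C@@H](C2)CN)c2cscc2)=O)CC=C)=[CH2:1]1)(<-[P:2](c1ccccc1)(c1ccccc1)c1ccccc1)<-[C-]#[O+]>>[Co:4](<-[C-:6]#[O+])(<-[P:2](c1ccccc1)(c1ccccc1)c1ccccc1)(<-[C-]#[O+])[C@H:5](CN(C([C@@]1(c2ccsc2)C[C@H]1CN)=O)CC=C)[CH3:1]`. The drawing shows an insertion of an alkene into a cobalt-hydrogen bond that gives the branched alkyl. At the start Co4 carries triphenylphosphine and two carbon monoxide ligands. C1-H4 forms, and Co4-H4 and Co4-C1 pass into an agostic contact. In the final drawing C5 is a secondary alkyl carbon on cobalt, bearing the amide arm and the methyl group built on C1.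

The forecaster had the drawing, the kind of step, the method and a note on the starting form, but no number. The forecaster took the start for an electron-saturated hydride whose alkene had to turn before H4 could reach C1, and it reasoned that the lost back-donation entered the barrier. It judged that the carbonyls kept the metal electron-poor enough to favour hydride migration, while the phosphine fed back-donation to the alkene and raised the barrier a little. The forecaster also reasoned that the bulk of the phosphine crowded the bent hydride and the turning alkene and pressed the amide arm towards the phenyl rings, with some dispersion contact as partial relief, and it expected a moderate barrier. It judged the trade of a strong metal-hydrogen bond and the alkene donation for a carbon-hydrogen bond and a hindered metal-carbon bond to be mildly uphill, with an agostic methyl group recovering much of the loss. It reasoned that the amide oxygen or the pendant alkene probably stayed away from the metal until the path had ended. For the saddle point it expected a tight, somewhat late arrangement, with H4 still near Co4 while already closing on C1.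

The neural network potential OrbMol v2 provided both geometries and energies; OrbMol v2 aims to copy ωB97M-V/def2-TZVPD, and a small network taught at that level on similar steps corrected energies and geometries alike. All three points were computed with paired spins, as a singlet. One arrangement of the ligands was computed, and no other reactive group of the molecule was tried. Zero-point energy is left out of the electronic energies, while a hydrogen moves in this step. The scale is gas-phase electronic energy, from the starting form. The step passes over a 9.9 kcal/mol barrier. The barrier is that of a single initial conformer. For the barrier the forecast stood at 14.0 kcal/mol, 4.1 kcal/mol too high. Counted from the start, the final form is 1.8 kcal/mol higher, and on end minus start the forecaster gave 4.0 kcal/mol, which is 2.2 kcal/mol too high.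

The geometry follows the hydrogen as it crosses from metal to carbon. At the saddle point C1-H4 is 1.61 Å, in the product form 1.17 Å. The forecast of 1.63 Å for C1-H4 at the transition state was 0.02 Å too long. Co4-H4 moves from 1.47 Å in the reactant form to 1.49 Å at the transition state and to 1.72 Å in the product form. For Co4-H4 at the saddle point the forecast stood at 1.56 Å, 0.07 Å too long. Co4-C1 is 2.05 Å in the reactant form, 2.07 Å in the transition state and 2.18 Å in the product form. In the reactant form C5-C1 is 1.40 Å, at the transition state 1.42 Å, in the product form 1.50 Å, and Co4-C5 is 2.04 Å in the transition structure and 1.96 Å in the product form. The angle C5-Co4-H4 is 84° in the transition structure. The alkene starts turned across the bond from Co4 to H4 and has not fully lined up at the saddle point. In the reactant form Co4-P2 is 2.17 Å, at the saddle point 2.22 Å, in the product form 2.23 Å, and Co4-C6 passes from 1.81 Å through 1.78 Å at the transition state to 1.76 Å. On Co4, P2 starts beside H4, and at the end it still stands beside H4. At the end H4 and C1 are held by Co4 in an agostic contact that is not drawn. The drawing fixed which carbon ends on cobalt, and the calculation did not choose it.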